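`N[c:2]1[n:1][n:7][cH:8][n:5][cH:4]1`

We start with the ring of four atoms in which the bonds change at the saddle point, and we mark its members on the board: C2, N7, N1 and C4. The reactant is `N[c:2]1[n:1][n:7][cH:8][n:5][cH:4]1`, a six-membered ring of three carbons and three nitrogens, with an amino group on C2. Around that ring C2 is joined to N1, N1 to N7, N7 to C8, C8 to N5, N5 to C4, and C4 back to C2. The product is `N[C@:2]12[N:7]3[N:1]1[C@H:4]2[N:5]=[CH:8]3`. Two new bonds cross the old ring: C2-N7 forms, and C4-N1 forms. With these in place C2, N1 and N7 make one three-membered ring, and C2, N1 and C4 make another. N5-C8 is drawn as a double bond in the cage.

What do we want to know? How high is the climb to this saddle point, and where does the cage lie against the starting ring? And then our real question today: how much does the barrier move when we keep the structures and change the level?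

Let us fix our convention: barriers are counted from the minimum at the reactant end of the path; unless something else is named they are given in electronic energy, in the gas phase, at B3LYP-D3(BJ)/def2-SVP. For the climb the calculation gives a barrier of 80.7 kcal/mol in electronic energy above the minimum at the reactant end of the path at B3LYP-D3(BJ)/def2-SVP in the gas phase. For the cage it gives a reaction energy of 70.8 kcal/mol in electronic energy between the minima at the two ends of the path at B3LYP-D3(BJ)/def2-SVP in the gas phase.

Now we go through the other levels, one functional at a time, beginning with the same functional and basis set without the dispersion term. There we get a barrier of 79.8 kcal/mol in electronic energy above the minimum at the reactant end of the path at B3LYP/def2-SVP//B3LYP-D3(BJ)/def2-SVP in the gas phase, and going from B3LYP-D3(BJ)/def2-SVP to B3LYP/def2-SVP//B3LYP-D3(BJ)/def2-SVP, in electronic energy in the gas phase, moves the barrier, counted from the minimum at the reactant end of the path, by 1.0 kcal/mol, which counts as about the same. The cage comes with a reaction energy of 69.8 kcal/mol in electronic energy between the minima at the two ends of the path at B3LYP/def2-SVP//B3LYP-D3(BJ)/def2-SVP in the gas phase.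

Next we change both functional and basis set. The calculation gives a barrier of 75.5 kcal/mol in electronic energy above the minimum at the reactant end of the path at M06-2X/def2-TZVP//B3LYP-D3(BJ)/def2-SVP in the gas phase. Against our starting value, going from B3LYP-D3(BJ)/def2-SVP to M06-2X/def2-TZVP//B3LYP-D3(BJ)/def2-SVP, in electronic energy in the gas phase, lowers the barrier, counted from the minimum at the reactant end of the path, by 5.2 kcal/mol. For the cage we write a reaction energy of 58.5 kcal/mol in electronic energy between the minima at the two ends of the path at M06-2X/def2-TZVP//B3LYP-D3(BJ)/def2-SVP in the gas phase.

One functional is left on the board. It gives a barrier of 74.6 kcal/mol in electronic energy above the minimum at the reactant end of the path at ωB97M-V/def2-TZVP//B3LYP-D3(BJ)/def2-SVP in the gas phase, and for the cage a reaction energy of 59.2 kcal/mol in electronic energy between the minima at the two ends of the path at ωB97M-V/def2-TZVP//B3LYP-D3(BJ)/def2-SVP in the gas phase. As for the shift, going from B3LYP-D3(BJ)/def2-SVP to ωB97M-V/def2-TZVP//B3LYP-D3(BJ)/def2-SVP, in electronic energy in the gas phase, lowers the barrier, counted from the minimum at the reactant end of the path, by 6.1 kcal/mol.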